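Start at the reactant end of the path, where no bond has begun to change: `C=CC[N+:3](=[CH2:7])[O-:6].CO[C:2]#[CH:8]>>C=CC[N:3]1[CH2:7][CH:8]=[C:2](OC)[O:6]1`. The step drawn here, read from left to right, is a 1,3-dipolar cycloaddition of a nitrone to an alkyne.

Left partner: the nitrone `C=CC[N+:3](=[CH2:7])[O-:6]`. Its centre is N3, which has three neighbours: C7 through a double bond, O6 through a single bond, and the methylene carbon of an allyl group. Formal charges as drawn: plus on N3, minus on O6. C7 is a plain methylene end, two hydrogens and no other substituent. O6 is terminal, with N3 as its one neighbour. The double bond of the allyl group is drawn the same on both sides of the arrow, and none of its atoms carries a label.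

Right partner: the alkyne `[CH:8]#[C:2]OC`. The triple bond runs between C2 and C8. C2 carries a methoxy group, attached through its oxygen. C8 carries one hydrogen, so the alkyne is terminal, and its two carbons bear different groups.

Now the bonds, read straight off the two sides. Two bonds form. C7-C8 forms between the methylene end of the nitrone and the hydrogen-bearing alkyne carbon. O6-C2 forms between the nitrone oxygen and the methoxy-bearing carbon. C7-N3 drops to a single bond. C8-C2 drops to a double bond. N3-O6 is drawn single on both sides. No bond breaks as drawn. At the saddle point the reacting atoms form a ring of five atoms: C7, C8, C2, O6 and N3.

Product end: `C=CC[N:3]1[CH2:7][CH:8]=[C:2](OC)[O:6]1`. Its ring has five members, read round as N3, C7, C8, C2, O6 and back to N3. N3 has three single bonds, to the allyl group, C7 and O6, and neither N3 nor O6 carries a formal charge any more. C7 sits between N3 and C8 and still has its two hydrogens. C8 keeps its hydrogen and C2 keeps its methoxy group, and the ring double bond lies between these two carbons. C2 now carries two oxygens, the methoxy oxygen and ring atom O6.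

Counted from the complex of the two partners, the energies are electronic, at B3LYP-D3(BJ)/def2-SVP in the gas phase; how far a bond has come is measured by the share made of its change in Wiberg bond order from end to end of the path. 13.8 kcal/mol is the barrier, -51.0 kcal/mol the reaction energy. The saddle point in numbers: C7-C8 2.20 Å (bond order 0.33) and O6-C2 2.28 Å (bond order 0.23). There the two forming bonds have come 27% of their way on the mean; in its class, 223 steps computed alike, the median is 31% and eight of ten lie between 28% and 33%: this step lies at the lower edge of that span, within a point of its end. Up to a reaction energy of -43.3 kcal/mol, their median, these steps make up the more downhill half, with saddle points at a median of 29%; the other half at 32%: in this class the bonds have come less far at the saddle points of the more downhill steps; this step is of the more downhill half. Beside two other classes computed alike, from the most downhill on, each with its median reaction energy and the median of how far the bonds have come at its saddle points: this step's class, 223 steps: -43.3 kcal/mol, 31%; a cycloreversion of a primary ozonide to a carbonyl oxide and a carbonyl compound, 32 steps: -10.1 kcal/mol, 54%; a loss of carbon dioxide from a 1,3,4-oxathiazol-2-one to a nitrile sulfide, 44 steps: +8.6 kcal/mol, 62%. On a next step of this step's class allow for 3 points to either side of the class's median: eight of ten or more of its steps lie within that; less far the more downhill that next step is.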